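`CO[CH:9]=[C:7]=O.CC(C)(C)OC[CH:6]=[O:8]>>CO[C@@H:9]1[C:7](=O)[O:8][C@H:6]1COC(C)(C)C`

`O=[C:7]=[CH:9]F.CC(C)(C)OC[CH:6]=[O:8]>>CC(C)(C)OC[C@H:6]1[C@H:9](F)[C:7](=O)[O:8]1`

The two reactions drawn here belong to one class: read from left to right, each is a [2+2] cycloaddition of a ketene with a carbonyl compound to a beta-lactone.

One group differs: the methoxy member has a methoxy group on C9 of the ketene, and the fluoro member has a fluorine there. In each ketene, C9 also bears one hydrogen and is double-bonded to C7, and C7 is double-bonded to an unlabelled oxygen. The partner is the same aldehyde in both members. Its carbonyl carbon C6 holds one hydrogen and a methylene; that methylene holds an ether oxygen, which carries a tert-butyl group. O8 is the carbonyl oxygen of the aldehyde. Two bonds form in both members: C9-C6 and C7-O8. C9-C7 drops to a single bond, and so does C6-O8. No bond is lost outright as drawn. The changed group sits directly on a reacting atom: C9, which gains the new bond to C6. Each product is a beta-lactone. The product ring has four atoms. Its members are O8, C7, C9 and C6, and the unlabelled oxygen stays on C7 as a carbonyl oxygen. C9 keeps the changed group and C6 keeps the side chain with the tert-butyl ether; both carbons are stereocentres as drawn.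

Electronic energy and the gas phase apply to every barrier here; gaps of 1.0 kcal/mol or less are left uncalled; either member's barrier starts from the separated molecules; each structure is the one optimised at B3LYP-D3(BJ)/def2-SVP, whatever the level of its energy.

At B3LYP-D3(BJ)/def2-SVP one finds a barrier of 7.5 kcal/mol for the methoxy member and of 7.3 kcal/mol for the fluoro member: the two lie 0.2 kcal/mol apart, too close to call.

At ωB97M-V/def2-TZVP the barrier is 12.8 kcal/mol for the methoxy member and 11.5 kcal/mol for the fluoro member; the gap is 1.3 kcal/mol, and the lower barrier is the fluoro member's.

From B3LYP-D3(BJ)/def2-SVP to ωB97M-V/def2-TZVP the methoxy member's barrier moves by +5.3 kcal/mol and the fluoro member's by +4.2 kcal/mol; taken as the fluoro member's barrier less the methoxy member's, the gap is -0.2 kcal/mol at B3LYP-D3(BJ)/def2-SVP and -1.3 kcal/mol at ωB97M-V/def2-TZVP, a move of 1.1 kcal/mol.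

With 461 pairs of 357 reactions of this class counted, a single barrier moves by a median of 4.7 kcal/mol, the gap of a pair by a median of 0.7 kcal/mol, signs left aside; eight of ten gaps stay within 1.5 kcal/mol; of the 338 pairs whose gap is called at B3LYP-D3(BJ)/def2-SVP, the order at ωB97M-V/def2-TZVP is the same in 306, the reverse in 4 and too close to call in 28; this pair is among those counted.

As for a further pair of this class, carry the gap over from B3LYP-D3(BJ)/def2-SVP to ωB97M-V/def2-TZVP unchanged and allow 1.5 kcal/mol, which covers eight cases of ten; the barriers themselves move at least twice as far: 4.7 kcal/mol in the median against 0.7 kcal/mol; these numbers leave aside how near either level comes to the truth.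

For this pair the gap's move is 1.1 kcal/mol: within the 1.5 kcal/mol that covers eight cases of ten; at B3LYP-D3(BJ)/def2-SVP the two are too close to call; at ωB97M-V/def2-TZVP the fluoro member has the lower barrier.

How often such an estimate holds was counted on some computed cases of the class; for further cases it may hold less often.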